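Notes to self, cyclopropyl member: `C[Si:4](C)(C)[CH2:6][C:9](C1CC1)=[O:2]>>C[Si:4](C)(C)[O:2][C:9](C1CC1)=[CH2:6]`. Propyl member: `CCC[C:9](=[O:2])[CH2:6][Si:4](C)(C)C>>CCC[C:9]([O:2][Si:4](C)(C)C)=[CH2:6]`. The two reactions shown share their class: either one, taken from left to right as drawn, is a 1,3-shift of a silyl group from carbon to oxygen.

The single change between the two reactions is the group on C9: the cyclopropyl member has a cyclopropyl group there, the propyl member a propyl group. One is a closed ring of three carbons, the other an open chain of three carbons.

Left-hand side of each: a ketone, with C9 double-bonded to O2 and single-bonded to C6, and a trimethylsilyl group attached to C6 through Si4. Right-hand side of each: a silyl enol ether, with the trimethylsilyl group attached to O2 through Si4 and C6 as a terminal methylene carbon. The right-hand side has the new bond Si4-O2, and Si4-C6 is gone from it. C6-C9 rises to a double bond. C9-O2 drops to a single bond.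

The changed group is bonded to C9 on both sides. C9 is itself an atom whose bonds change: it carries both C6-C9 and C9-O2. The group's attaching carbon is two bonds from O2, two bonds from C6 and three bonds from Si4, on either side.

For both members the reaction energy is taken between the reactant and the product, each at its lowest located minimum, right-hand side less left-hand side; which member has the lower, that is the more negative, reaction energy is said only for differences above 1.0 kcal/mol; the four reaction energies are electronic energies, computed for the gas phase; the structures of reactants and products were optimised once, at B3LYP-D3(BJ)/def2-SVP, and both levels use them.

The cyclopropyl member has a reaction energy of -5.8 kcal/mol at B3LYP-D3(BJ)/def2-SVP, the propyl member one of -7.0 kcal/mol; the two differ by 1.2 kcal/mol, with the propyl member the lower.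

The cyclopropyl member's reaction energy at ωB97M-V/def2-TZVP amounts to -7.4 kcal/mol, the propyl member's to -9.0 kcal/mol: a difference of 1.6 kcal/mol, and the propyl member lies lower.

The difference, the propyl member's reaction energy less the cyclopropyl member's, is itself a reaction energy: that of a formal exchange, the propyl member's reaction run forwards and the cyclopropyl member's run backwards.

As the level changes, the cyclopropyl member's reaction energy shifts by -1.6 kcal/mol, the propyl member's by -2.0 kcal/mol; the difference was -1.2 kcal/mol and becomes -1.6 kcal/mol: a change of 0.4 kcal/mol.

For 196 pairs from 185 reactions of the class, the median shift of a reaction energy is 1.6 kcal/mol in size, the median change of a difference 0.6 kcal/mol; eight in ten differences change by 1.2 kcal/mol or less; for the 145 pairs that can be ranked at B3LYP-D3(BJ)/def2-SVP, the ranking at ωB97M-V/def2-TZVP is the same in 129, reversed in none and too close to call in 16; that count includes this pair.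

For one more pair from the class, take the difference as it stands at B3LYP-D3(BJ)/def2-SVP and use that value at ωB97M-V/def2-TZVP: eight pairs out of ten stay within 1.2 kcal/mol; in 129 of the 145 ranked pairs the lower member stays the same; for a single reaction energy the median shift is 1.6 kcal/mol, two times the difference's 0.6 kcal/mol or more; agreement between the two settings is counted; the accuracy of either level is a separate matter.

This pair's own difference changes by 0.4 kcal/mol between the two settings, within the rule's 1.2 kcal/mol; the ranking is the same both times: the propyl member lies lower at B3LYP-D3(BJ)/def2-SVP and at ωB97M-V/def2-TZVP.

How often such an estimate holds was counted on some computed cases of the class; for further cases it may hold less often.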